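Start with what sits at the reacting atoms, and read it off the reaction as drawn: `COc1ccc(/[CH:2]=[CH:4]/[CH2:5][O:8][C:1](C(F)(F)F)=[NH:3])cc1>>COc1ccc([C@H:2]([CH:4]=[CH2:5])[NH:3][C:1](C(F)(F)F)=[O:8])cc1`. The step drawn here, read from left to right, is a [3,3]-sigmatropic rearrangement of an allylic imidate to an amide (the Overman type).

The reactant is one molecule, so follow it along its chain. What do you find at C2? A carbon bearing one hydrogen and a para-methoxyphenyl ring, with the methoxy group opposite the chain on that ring. C2 is joined by a double bond, drawn trans, to C4, which bears one hydrogen. C4 is bonded to C5, a methylene carbon, and C5 carries O8. What stands at the other side of O8? C1, the imidate carbon, which bears the trifluoromethyl group and a double bond to N3. N3 bears one hydrogen. Count the chain from C2 to N3 and you pass six atoms: C2, C4, C5, O8, C1 and N3.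

Which bonds change? One sigma bond forms and one breaks: N3-C2 forms, and O8-C5 breaks. C1-O8 rises to a double bond, and C5-C4 rises to a double bond. N3-C1 drops to a single bond, and C4-C2 drops to a single bond. At the saddle point the six reacting atoms form a ring, and that ring is a chair.

What is new in the product? C2 now bears four different groups: the aryl ring, a hydrogen, N3 and a vinyl group built from C4 and C5. C1 is now the carbonyl carbon of an amide, with O8 as its oxygen, and it keeps the trifluoromethyl group.

Electronic energies in the gas phase, barriers from the reactant at its lowest located minimum; both levels on geometries from B3LYP-D3(BJ)/def2-SVP. The barrier of this step: 34.0 kcal/mol at B3LYP/def2-SVP; 29.3 kcal/mol at B3LYP-D3(BJ)/def2-SVP; the move, -4.7 kcal/mol. Of its class 85 steps are computed alike: for them that move has a median of -3.4 kcal/mol, and eight of ten lie between -5.6 kcal/mol and -2.1 kcal/mol: this step lies inside that span. The barrier at B3LYP/def2-SVP with the class's median added came within 2.2 kcal/mol of the barrier at B3LYP-D3(BJ)/def2-SVP in eight of ten or more of these steps: allow for as much on a next step of the class. For this step too the sum came within the allowance: 30.6 kcal/mol, 1.3 kcal/mol from its barrier at B3LYP-D3(BJ)/def2-SVP.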